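The question: for the step `CC1([C@H](CC/C(C)=C/[CH:2]=[CH:8]/C(OCC)=O)O1)C.C1[CH:6]=[CH:5][CH:4]=[CH:1]1.c1c(cccc1)Nc1c(=O)c(c1Nc1ccccc1)=O>>O=C([C@H:8]1[C@H:2](/C=C(/CC[C@@H]2OC2(C)C)C)[C@@H:1]2C[C@H:6]1[CH:5]=[CH:4]2)OCC.c1(=O)c(=O)c(c1Nc1ccccc1)Nc1ccccc1`, which bonds change, what does the transition state look like, and how high does the barrier lie?

C2-C1 and C8-C6 have to form, and each is a new carbon-carbon bond. C8-C2 turns into a single bond. C1-C4 and C5-C6 each drop to a single bond, and C4-C5 becomes double. The drawn structures show no bond that breaks outright. As drawn, the step is a Diels-Alder reaction of an unsaturated carbonyl compound with a squaramide beside it.

Next come the groups on the reacting atoms. In the substrate, C8 carries the ethyl ester group and C2 carries the unsaturated side chain. The double bond of that chain and its three-membered ring with oxygen appear unchanged in the product. In the cyclopentadiene, a methylene group joins C1 and C6, while C4 and C5 lie between them on the other side of the ring. In the product, C8, C2, C1, C4, C5 and C6 lie in one ring, and the methylene group bridges C1 and C6. The diphenylsquaramide has the same structure on both sides of the arrow. The source of both energies and geometries is a neural network potential, OrbMol v2. The potential approximates ωB97M-V/def2-TZVPD. A small network taught on similar steps at the potential's target DFT level corrected both geometries and energies.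

C8 and C2 bear different groups, so the geometry of the saddle point poses a clear question: do C2-C1 and C8-C6 have one length there, or two? C2-C1 in the transition state, 2.09 Å, is shorter than C8-C6, 2.29 Å. The optimised structure on the other side has C2-C1 of length 1.57 Å at the product end and C8-C6 at 1.57 Å at the path's end.

What do the bond orders add to this picture? The Wiberg bond orders were taken from GFN2-xTB. For the forming bonds, the calculation yields C2-C1 with a bond order of 0.37 at the saddle beside C8-C6 with a bond order of 0.26. What of the double bond in the substrate? It appears as C8-C2 with a bond order of 1.38. The ring of the cyclopentadiene contributes C1-C4 with a bond order of 1.43, C4-C5 with a bond order of 1.40 and C5-C6 with a bond order of 1.48.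

That leaves the energies: how large is the barrier, and where does the step end? Energies are gas-phase electronic energy, measured from the path's first minimum; at the start of the path the molecules lie together as a single complex. This step has a barrier of 20.0 kcal/mol. The calculation then puts it at a reaction energy that comes to -17.2 kcal/mol, from one end of the path to the other, where the products lie together as one complex. Just one starting conformer and arrangement of the partners was followed. A hydrogen bond that is not drawn joins a hydrogen on nitrogen of the diphenylsquaramide to a carbonyl oxygen (two bonds from C8) at all three points. A hydrogen bond that is not drawn joins another hydrogen on nitrogen of the diphenylsquaramide to a carbonyl oxygen (two bonds from C8) at all three points. The carbonyl group on the alkene lies under the diene (endo), and the other approach is not told here.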